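What happens to the bonds in the step `[H]/N=[CH:4]/[C:6](C)(C)[N:2]=[O:5]>>[H]/N=[CH:4]/[N+:2]([O-:5])=[C:6](C)C`, how high is its barrier in each of two kinds of calculation, and what does that allow for a next step of the same class? In the reactant `[H]/N=[CH:4]/[C:6](C)(C)[N:2]=[O:5]`, C6 is a carbon with four non-hydrogen neighbours: two methyl groups, the imine carbon C4 and the nitroso nitrogen N2. C4 carries one hydrogen and a double bond to an imine nitrogen that bears a hydrogen of its own, and N2 is joined to O5 by a double bond. This step is classed by the bonds that change in it: a carbon-nitrogen bond forms, a carbon-carbon bond breaks, a carbon-nitrogen single bond becomes a double bond and a nitrogen-oxygen double bond becomes a single bond; the other members are steps that start from one molecule, taken from a public data set and computed anew, that share this pattern. Of a structure only the changing bonds, and which of them have an atom in common, decide on membership; 9 non-hydrogen atoms is the largest member's size. C6-C4 breaks and C4-N2 forms: the imine carbon C4, with its hydrogen and its imine nitrogen, passes from C6 to N2. In the same step N2-O5 drops to a single bond and C6-N2 rises to a double bond. At the saddle point the three atoms C4, N2 and C6 form a ring, and O5 lies outside it. The product `[H]/N=[CH:4]/[N+:2]([O-:5])=[C:6](C)C` is a nitrone, an isomer of the reactant: N2 now bears C4, a double bond to C6 and O5, with a formal positive charge on N2 and a formal negative charge on O5. Counted from the minimum at the reactant end of the path: electronic energies, gas phase, geometries from B3LYP-D3(BJ)/def2-SVP throughout. The barrier of this step: 37.7 kcal/mol at B3LYP-D3(BJ)/def2-SVP; 41.7 kcal/mol at ωB97M-V/def2-TZVP; the move, +4.0 kcal/mol. That move has a median of +4.0 kcal/mol in its class (33 steps computed alike) and runs from +2.6 kcal/mol to +5.7 kcal/mol in eight of ten: this step lies inside that span. For a next step computed alike expect the barrier at ωB97M-V/def2-TZVP within 1.7 kcal/mol of its barrier at B3LYP-D3(BJ)/def2-SVP plus the class's median: eight of ten or more of the counted steps lay inside. With nothing added this step's barriers at B3LYP-D3(BJ)/def2-SVP and at ωB97M-V/def2-TZVP lie 4.0 kcal/mol apart; the class's median added gives a sum of 41.7 kcal/mol, 0.0 kcal/mol away: within the allowance. This step is itself among the 33 steps counted.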